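`CC(=O)c1ccc(-[n:6]2[n:1][c:3](C)[o:9][c:5]2=O)cc1`

The bonds that have to be broken are C3-O9 and N6-C5, and no bond has to be made between atoms that stand apart in the reactant: `CC(=O)c1ccc(-[n:6]2[n:1][c:3](C)[o:9][c:5]2=O)cc1>>CC(=O)c1ccc([N-:6][N+:1]#[C:3]C)cc1.O=[C:5]=[O:9]`. As drawn, from left to right, this step is a loss of carbon dioxide from a 1,3,4-oxadiazol-2(3H)-one to a nitrile imine.

The reactant, `CC(=O)c1ccc(-[n:6]2[n:1][c:3](C)[o:9][c:5]2=O)cc1`, carries a five-membered ring in which N6, N1, C3, O9 and C5 stand in that sequence, with C5 bonded back to N6. N6 bears an aryl group, a benzene ring with an acetyl group in the para position. N1 bears no substituent. C3 bears a methyl group and is drawn with a double bond to N1 and a single bond to O9. C5 is a carbonyl carbon, bonded to N6, to O9 and, by a double bond, to an exocyclic oxygen. The reactant is drawn with no formal charge on any atom. Breaking C3-O9 and N6-C5 cuts the ring into two fragments. One fragment holds C5, O9 and the exocyclic oxygen; this is carbon dioxide, `O=[C:5]=[O:9]`, in which C5-O9 rises to a double bond. The other fragment, `C[C:3]#[N+:1][N-:6]c1ccc(C(C)=O)cc1`, is an open chain of C3, N1 and N6. In it, C3 is joined to N1 by a triple bond and keeps its methyl group as its other neighbour. N1 carries a formal positive charge, and N6, bonded to N1 and the aryl group, carries a formal negative charge.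

All barriers rest on electronic energies from B3LYP-D3(BJ)/def2-SVP; as its zero a barrier has the reactant at its lowest located minimum; a solvent model enters by single points alone, on the geometries optimised in the gas phase. For this step the calculation gives a barrier of 53.3 kcal/mol in the gas phase and of 51.2 kcal/mol in a conductor-like polarizable continuum model of toluene; the shift with the change of medium is -2.1 kcal/mol. Among the steps counted for the class, 111 in all, eight of ten shifts lie from -2.8 kcal/mol to -1.4 kcal/mol, around a median of -2.1 kcal/mol; this step, itself counted, lies within that span. As for a further step of this class, the estimate of the barrier in the conductor-like model of toluene is the value in the gas phase less 2.1 kcal/mol; that estimate has a margin of 0.7 kcal/mol, the farthest that the span runs from its median; no error of a continuum model is in that margin, only the spread of the shift. Put to this step, the rule gives 53.3 kcal/mol less 2.1 kcal/mol, or 51.2 kcal/mol: to the tenth the barrier computed in the conductor-like model of toluene; had nothing been taken off, 2.1 kcal/mol would lie between the two.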